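The forecaster could see the reaction as drawn and the list of bonds that change; it could see no number of the calculation. The drawing is `[H]/N=[CH:7]/[N:1](C)[CH:5]=O>>C[N:1]=[C:7]=N.O=[CH2:5]`. N1 carries a methyl group, the formyl carbon C5 and C7, and C7 carries H7 and an imine nitrogen with its own hydrogen. Two bonds break, C7-H7 and N1-C5, one forms, C5-H7, and N1-C7 rises to a double bond. H7 crosses from C7 to C5, and the reacting atoms H7, C7, N1 and C5 form a ring of four atoms. The products are a carbodiimide and formaldehyde.

How high should the barrier be? The forecaster reasoned that H7 must pass across a short span from C7 to C5 while N1-C5 stretches. It thought that the orbitals would align poorly in so small a ring. The forecaster argued that the nitrogen on C7 should make H7 somewhat hydridic, and that this should suit the move to the formyl carbon. The forecaster concluded that this help should stay modest and set down one figure for the barrier.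

Where on the path should the saddle point lie? The forecaster expected the break-up of the conjugated reactant into the cumulated carbodiimide and formaldehyde to be endothermic. It reasoned that the saddle point should therefore stand on the product side. The transition state should thus be late.

What should the two bonds to C5 look like there? The forecaster pictured C5-H7 as clearly forming yet still well stretched beyond a normal carbon-hydrogen bond. N1-C5 was expected to be stretched well past its equilibrium length and still unsevered.

How high is the barrier in the calculation? For the energies, barriers are counted from the minimum at the reactant end of the path; unless something else is named they are given in electronic energy, in the gas phase, at ωB97M-V/def2-TZVP//B3LYP-D3(BJ)/def2-SVP. The climb comes out as a barrier in electronic energy above the minimum at the reactant end of the path at ωB97M-V/def2-TZVP//B3LYP-D3(BJ)/def2-SVP in the gas phase that comes to 87.5 kcal/mol. The blind forecast of 58.0 kcal/mol for the barrier in electronic energy above the minimum at the reactant end of the path at ωB97M-V/def2-TZVP//B3LYP-D3(BJ)/def2-SVP in the gas phase came out 29.5 kcal/mol too low. The same calculation also has a reaction energy of 38.5 kcal/mol in electronic energy between the minima at the two ends of the path at ωB97M-V/def2-TZVP//B3LYP-D3(BJ)/def2-SVP in the gas phase.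

What are the distances at the saddle point? A C5-H7 distance of 1.12 Å at the product end of the path marks the finished bond, and the optimised saddle point has a C5-H7 distance of 1.30 Å at the transition state. The forecast of 1.40 Å for C5-H7 came out 0.10 Å too long, which counts as a hit.

The link between N1 and C5 comes next: the path opens with an N1-C5 distance of 1.38 Å at the reactant end of the path, and the saddle point has an N1-C5 distance of 1.64 Å at the transition state. The forecast of 1.85 Å for N1-C5 came out 0.21 Å too long. That leaves the bond that H7 abandons, with a C7-H7 distance of 1.10 Å at the reactant end of the path and then a C7-H7 distance of 1.67 Å at the transition state.

What moves at the saddle point? The structure has a single imaginary frequency of 1054i cm-1, and the path has a single stage. C7-H7 makes up 64% of the stretching of the three forming and breaking bonds in the imaginary mode. C5-H7 makes up 33% of the stretching of the three forming and breaking bonds in the imaginary mode, and N1-C5 makes up 3% of the stretching of the three forming and breaking bonds in the imaginary mode.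

How far has each bond come by that point? Charges are IAO charges and bond orders are Wiberg bond orders in the IAO basis, at B3LYP-D3(BJ)/def2-SVP. The computed structure has a C5-H7 bond order of 0.59 at the transition state, a C7-H7 bond order of 0.23 and an N1-C5 bond order of 0.65. Beside these stands an N1-C7 bond order of 1.45. C5-H7 stands at 64% of its change in bond order. C7-H7 stands at 75% of its change in bond order. N1-C5 stands at 45% of its change in bond order. The three forming and breaking bonds have made 61% of their change in bond order on average. The blind forecast that the transition state would be late holds: the saddle point is late.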